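`O=[CH:4][CH2:7][OH:8].[H]/[N:1]=[CH:3]\C=C`

Two bonds have to be made and two have to be broken in this case: C4-C3 forms and H8-N1 forms, while C7-C4 breaks and O8-H8 breaks. The partners are the hydroxy aldehyde `O=[CH:4][CH2:7][OH:8]` and the unsaturated imine `[H]/[N:1]=[CH:3]\C=C`. In the hydroxy aldehyde the formyl carbon C4 is bonded to the methylene carbon C7, which carries the hydroxyl oxygen O8 and, through it, H8. In the imine the nitrogen N1 is doubly bonded to C3, and C3 carries a vinyl group. The products are `[O:8]=[CH2:7]` and `C=C[CH:3]([NH2:1])[CH:4]=O`. As drawn, the formyl group leaves C7 and arrives at C3, the hydroxyl hydrogen arrives at N1, C7-O8 rises to a double bond, and C3-N1 drops to a single bond. The whole change is written `O=[CH:4][CH2:7][OH:8].[H]/[N:1]=[CH:3]\C=C>>[O:8]=[CH2:7].C=C[CH:3]([NH2:1])[CH:4]=O`. The reacting atoms N1, C3, C4, C7, O8 and H8 form a ring of six atoms at the transition state.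

The drawn structures fix what changes and leave several things open. Does the hydrogen move in the same part of the path as the carbon skeleton? Where along the path does the transition state lie? How high is the barrier, and how does the answer depend on the level at which the energy is evaluated? Each of these is a matter for the computed path, followed here from the reactant end to the product end.

Two conventions come beforehand. On energies, what follows is electronic energy at B3LYP-D3(BJ)/def2-SVP in the gas phase wherever nothing else is named, with each barrier counted from the complex of the two partners. On the electronic measure of bonding, bond orders are Wiberg bond orders in the IAO basis.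

The hydrogen transfer involves two of the four bonds, and their relation is the natural starting point: along the path O8-H8 and H8-N1 change together. How does this pair stand relative to the bond that releases the formyl group? In the calculation, along the path O8-H8 changes before C7-C4. The remaining bond of the ring to set against the hydrogen is the new carbon-carbon bond, and here along the path C4-C3 lags behind H8-N1.

The location of the energy maximum is the next question, and with it the state of all four bonds at that place. The thing to look at there is where H8 stands between O8 and N1, and how C4 stands between C7 and C3: at 48% of the stretch of the path in which the bonds change the electronic energy at B3LYP-D3(BJ)/def2-SVP in the gas phase is 49.7 kcal/mol above the complex of the two partners, with C4-C3 at 2.21 Å (bond order 0.29), H8-N1 at 1.05 Å (0.78), C7-C4 at 1.95 Å (0.46), O8-H8 at 1.69 Å (0.11). For the path itself the calculation gives a 49.7 kcal/mol barrier in electronic energy above the complex of the two partners at B3LYP-D3(BJ)/def2-SVP in the gas phase. A single-point evaluation on the same geometries returns a 56.8 kcal/mol barrier in electronic energy above the complex of the two partners at ωB97M-V/def2-TZVP//B3LYP-D3(BJ)/def2-SVP in the gas phase.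

Beyond the maximum, what remains to be inspected is the carbon skeleton near the product end, namely the distance of C4 from each of its two carbon neighbours: at 95% of the stretch of the path in which the bonds change the electronic energy at B3LYP-D3(BJ)/def2-SVP in the gas phase is 29.6 kcal/mol above the complex of the two partners, with C4-C3 at 1.72 Å (bond order 0.78), H8-N1 at 1.02 Å (0.88), C7-C4 at 2.33 Å (0.08), O8-H8 at 1.92 Å (0.04).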